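How does the barrier of `COc1ccc([C:5]#[N+:3][CH2-:6])cc1.FC(F)C[C:7]#[CH:1]>>COc1ccc([C:5]2=[N:3][CH2:6][C:7](CC(F)F)=[CH:1]2)cc1` come out in two kinds of calculation, and what can I take from that to a next step of the same class?

Two bonds have to be made, C5-C1 and C6-C7, and no pair of bonded atoms comes apart. The step drawn here, read from left to right, is a 1,3-dipolar cycloaddition of a nitrile ylide to an alkyne.

Take the ylide on the left. C5 is its carbon that bears the aromatic ring, a benzene ring with a methoxy group para to C5, and C5 carries no hydrogen. A carbon-nitrogen triple bond joins C5 to N3 as drawn, and N3 has a formal positive charge. N3 also carries C6, a methylene end with two hydrogens and the formal negative charge. C5, N3 and C6 thus make a chain of three atoms, and its two ends are the atoms that take on new partners.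

Now the alkyne on the right. C1 is its terminal carbon and bears one hydrogen. C7 is the inner carbon, and it bears a methylene group that leads on to a carbon with two fluorines and one hydrogen. C1-C7 is the triple bond as drawn, and in the product it is a double bond.

New in the product is a five-membered ring of C5, N3, C6, C7 and C1. In that ring C5 bears the aromatic ring and a double bond to N3, C6 is a methylene with no formal charge, C7 bears the fluorinated side chain, and C1 bears its hydrogen.

Geometries from B3LYP-D3(BJ)/def2-SVP; on them electronic energies in the gas phase, barriers from the separated molecules. From B3LYP-D3(BJ)/def2-SVP to B3LYP-D3(BJ)/def2-TZVP this step's barrier goes from 5.1 kcal/mol to 6.6 kcal/mol: by +1.5 kcal/mol. Its class, 50 steps computed alike, has a median of +1.6 kcal/mol for that change, with eight of ten from +1.3 kcal/mol to +2.2 kcal/mol: this step lies inside that span. A next step of this class computed alike: its barrier at B3LYP-D3(BJ)/def2-SVP plus the class's median, give or take 0.6 kcal/mol, is what to expect at B3LYP-D3(BJ)/def2-TZVP: it held in eight of ten or more of these steps. For this step the sum is 6.7 kcal/mol and the barrier at B3LYP-D3(BJ)/def2-TZVP 6.6 kcal/mol: 0.1 kcal/mol apart, within the allowance; without the median added the miss is 1.5 kcal/mol; this step is one of the 50 steps counted.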